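On seeing the structures, the forecaster pictured a single concerted event with no intermediate. The reactant is `c1cc[c:8]([CH-:2][O:7][CH2:1][C:3](C2CC2)=[CH2:9])cc1`, and its formal negative charge stands on C2. That carbon is bonded to O7 and to C8 of the phenyl ring. O7 is joined to C1, and C1 to C3, which bears a three-membered cyclopropyl ring and a double bond to C9. The product is `c1cc[c:8]([C@@H:2]([CH2:9][C:3](C2CC2)=[CH2:1])[O-:7])cc1`, an alkoxide with its charge on O7. Between these two structures C9-C2 forms and C1-O7 breaks. C3-C1 rises to a double bond, and C9-C3 drops to a single bond. As drawn, from left to right, this step is a [2,3]-Wittig rearrangement.

The forecaster reasoned that the phenyl group would delocalize the anion at C2. That delocalization was expected to lower the energy of the reactant and so to raise the barrier. The climb should be the price of pulling the anion out of conjugation with the ring and into the forming bond. The forecaster judged the step strongly exothermic because a carbanion would become an alkoxide and a carbon-oxygen bond would be replaced by a carbon-carbon bond. It concluded that the transition state should sit on the reactant side and be early. C1-O7 should be only moderately stretched at that point, and C9-C2 should still be long and loose.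

The geometry of the saddle point comes first, beginning with the carbon-oxygen bond. The calculation has a C1-O7 distance of 1.44 Å at the reactant end of the path and a C1-O7 distance of 1.73 Å at the transition state. The forecast of 1.92 Å for C1-O7 is 0.19 Å longer than the calculated value.

The carbon-carbon bond comes next. The optimised structures have a C9-C2 distance of 1.60 Å at the product end of the path and a C9-C2 distance of 2.95 Å at the transition state. The forecast of 2.30 Å for C9-C2 is 0.65 Å shorter than the calculated value.

Now the energies. Barriers are counted from the reactant at its lowest located minimum; unless something else is named they are given in electronic energy, in the gas phase, at ωB97M-V/def2-TZVP//B3LYP-D3(BJ)/def2-SVP. For the step from end to end, the calculation places a -29.1 kcal/mol reaction energy in electronic energy between the separate, relaxed molecules of the two sides at ωB97M-V/def2-TZVP//B3LYP-D3(BJ)/def2-SVP in the gas phase. The climb to the saddle point is a 9.6 kcal/mol barrier in electronic energy above the reactant at its lowest located minimum at ωB97M-V/def2-TZVP//B3LYP-D3(BJ)/def2-SVP in the gas phase. The blind forecast of 19.0 kcal/mol for the barrier in electronic energy above the reactant at its lowest located minimum at ωB97M-V/def2-TZVP//B3LYP-D3(BJ)/def2-SVP in the gas phase lies 9.4 kcal/mol over the calculated value.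

The electronic structure of the saddle point remains to be examined. The charges are IAO charges and the bond orders are of Wiberg's kind, in the IAO basis, at B3LYP-D3(BJ)/def2-SVP. The atom bearing the drawn charge, C2, has -0.20 e on C2 at the reactant end of the path against -0.08 e on C2 at the transition state. O7 has -0.39 e on O7 at the reactant end of the path against -0.43 e on O7 at the transition state. At C1 the figures are -0.04 e on C1 at the reactant end of the path and -0.16 e on C1 at the transition state.

The bond orders come next, starting with the two bonds that are made and broken. The calculation finds a bond order of 0.61 for C1-O7 and a bond order of 0.12 for C9-C2. The remaining three bonds show a bond order of 1.19 for C3-C1, a bond order of 1.65 for C9-C3 and a bond order of 1.32 for C2-C8. Measured along the way from reactant to product, C9-C2 has covered 11% of the way to its product bond order, and C1-O7 has covered 35% of the way to its product bond order. At the transition state, C9-C2 is less advanced than C1-O7. The two forming and breaking bonds have made 23% of their change in bond order on average at the transition state. As to where the saddle point lies on the path, the blind forecast that the transition state would be early holds: the saddle point is early.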